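`[H]/[N:2]=[CH:4]\C.N/[CH:1]=[CH:5]/O>>C[CH:4]1[NH:2][CH:1](N)[CH:5]1O`

As drawn, an imine that carries a methyl group on its carbon meets an alkene that carries an amino group at one end and a hydroxyl group at the other. Two bonds form, C4-C5 and N2-C1, and a four-membered ring with one nitrogen closes. Which of the new bonds has come furthest at the transition state: the one from the imine carbon to the hydroxyl-bearing carbon, or the one from the imine nitrogen to the amino-bearing carbon?

For the imine and the alkene, at the reactant end of the path the two partners lie side by side in one complex.

Bond by bond, the Wiberg order (IAO basis, at B3LYP-D3(BJ)/def2-SVP) at the reactant end of the path, then at the transition state, then at the product end: C4-C5 0.00, 0.45, 0.96; N2-C1 0.00, 0.22, 0.97; C5-C1 1.77, 1.11, 0.95; C4-N2 1.96, 1.30, 0.99.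

C4-C5 joins the methyl-bearing carbon of the imine to the hydroxyl-bearing carbon of the alkene, and N2-C1 joins the imine nitrogen to the amino-bearing carbon; at the transition state C4-C5, which forms, has gone through 47% of its change in bond order, the most among the bonds that form or break, and N2-C1, which forms, through 23%, the least.

A synchronicity of 1 would mean that the bonds that form or break (C4-C5 and N2-C1) have all gone through the same share of their change in bond order at the transition state; it is 0.65, and the bonds that only change their order are not counted in it.

The IAO charges on the labelled atoms, at B3LYP-D3(BJ)/def2-SVP, in e, again at the reactant end of the path, the transition state and the product end: C5 -0.04, -0.11, 0.09; C1 -0.06, 0.15, 0.08; N2 -0.44, -0.70, -0.45; C4 0.08, 0.13, 0.01.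

N2 is the nitrogen of the imine, bonded to one hydrogen and to C4, and it is the ring nitrogen of the product; N2 is more negative at the transition state than at either end of the path: by 0.26 e than at the reactant end, by 0.25 e than at the product end.

C1 is the alkene carbon that bears the amino group, and in the ring it stands between two nitrogen atoms; the largest shift toward positive charge among the labelled atoms on the way to the transition state is C1's: 0.21 e.

The Wiberg orders of an atom's own changing bonds, summed at the reactant end of the path, then at the transition state, then at the product end: N2 (N2-C1 and C4-N2): 1.96, 1.52, 1.96, with its lowest value at the transition state; C1 (N2-C1 and C5-C1): 1.77, 1.33, 1.92, with its lowest value at the transition state.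

Where a labelled atom with two or more changing bonds is more negative at the transition state than at either end of the path, the sum of these bonds' orders is lowest at the transition state, by 0.10 or more against both ends, in 95 of every 100 such atoms in the steps computed for this set as this one was, neither lowest nor highest by that much in 5, and highest in 0; N2 belongs to the 95 with the lowest sum at the transition state.

For the closure of the ring of four reacting atoms the calculation gives a barrier in electronic energy above the separated molecules at ωB97M-V/def2-TZVP//B3LYP-D3(BJ)/def2-SVP in the gas phase that comes to 52.4 kcal/mol.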